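`F[C:5]F.C[C:8](C)=[CH:3]C1CC1`

C5-C8, C5-C3, C8-C3: which of these bonds are made and which are broken in `F[C:5]F.C[C:8](C)=[CH:3]C1CC1>>C[C:8]1(C)[C:5](F)(F)[C@@H:3]1C1CC1`?

The step drawn here, read from left to right, is an addition of a singlet carbene to an alkene (cyclopropanation).

C5-C8 and C5-C3 are new on the product side, and these two bonds form. C8-C3 is drawn double on the left and drops to a single bond on the right. No bond breaks outright, and no atom leaves its partner.

What are the molecules on the two sides? On the left stands difluorocarbene, a single carbon, C5, that bears two fluorine atoms. Beside it stands an alkene with its double bond between C8 and C3. On the right stands one molecule, built around a three-membered ring of C3, C5 and C8.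

What sits at each reacting atom? C5 bears the two fluorine atoms. C8 bears two methyl groups and has no hydrogen. C3 bears one hydrogen and a cyclopropyl group, a second three-membered ring that is joined to C3 by a single bond. In the product, C3 has four different neighbours and is drawn with a defined configuration.

Electronic energies in the gas phase are used throughout; the two levels differ in how the energy is computed, not in the structures: the geometries are those of B3LYP-D3(BJ)/def2-SVP; by reaction energy is meant the difference between the separate, relaxed molecules of the two sides.

At B3LYP-D3(BJ)/def2-SVP this step's reaction energy is -54.5 kcal/mol; at ωB97M-V/def2-TZVP it is -49.4 kcal/mol: a shift of +5.1 kcal/mol.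

Among the 153 steps counted for this class, the shift has its median at +5.1 kcal/mol; +3.3 kcal/mol to +5.7 kcal/mol holds eight of ten; this step is among those counted and lies inside that span.

For a further step in this class, add 5.1 kcal/mol to the value at B3LYP-D3(BJ)/def2-SVP, and the result estimates that step's reaction energy at ωB97M-V/def2-TZVP, with a margin of 1.8 kcal/mol, as far as that span reaches from the median; it is the shift's spread that the margin measures: how near either level comes to the true value is another matter.

Worked on this step, -54.5 kcal/mol plus 5.1 kcal/mol makes -49.4 kcal/mol: the value at ωB97M-V/def2-TZVP, to the tenth; the rule aside, 5.1 kcal/mol separates the value at B3LYP-D3(BJ)/def2-SVP from the value at ωB97M-V/def2-TZVP.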